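`[H]/N=[C:5](\[N:8]=[C:9](\C)CC)[O:1]C`

The bonds change in a ring of four atoms at the saddle point: O1, C5, N8 and C9. In the reactant `[H]/N=[C:5](\[N:8]=[C:9](\C)CC)[O:1]C` the methoxy oxygen O1 sits on C5, C5 is tied to N8, and N8 is doubly bonded to C9, the carbon that carries a methyl and an ethyl group.

What has to happen to reach `CC[C:9](C)([N:8]=[C:5]=N)[O:1]C`? The methoxy group moves across. C9-O1 forms and C5-O1 breaks. C9-N8 drops to a single bond, and C5-N8 rises to a double bond. C5 then stands between two nitrogen atoms with a double bond to each, and C9 holds four single bonds.

At which level were the structures found? The saddle point and the minima on both sides were optimised at B3LYP-D3(BJ)/def2-SVP in the gas phase. Each of the other two levels is a single point on those structures.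

How are the energies to be read? The convention comes in here: unless something else is named, an energy here is an electronic energy at B3LYP-D3(BJ)/def2-SVP in the gas phase, and a barrier is counted from the minimum at the reactant end of the path.

How much does the number for the barrier depend on the level named with it? That is asked of each of the other levels in turn, starting from the level of the geometries.

What does the change to the first of them do? For this saddle point, in electronic energy in the gas phase, the change from B3LYP-D3(BJ)/def2-SVP to M06-2X/def2-TZVP//B3LYP-D3(BJ)/def2-SVP moves the barrier, counted from the minimum at the reactant end of the path, by 0.8 kcal/mol, which counts as about the same.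

And the change to the second? Here, in electronic energy in the gas phase, the change from B3LYP-D3(BJ)/def2-SVP to ωB97M-V/def2-TZVP//B3LYP-D3(BJ)/def2-SVP moves the barrier, counted from the minimum at the reactant end of the path, by 1.0 kcal/mol, which counts as about the same.

How high, then, is the barrier to the shift of the methoxy group at each level? As computed, keeping the structures of the saddle point and of the minima on both sides as B3LYP-D3(BJ)/def2-SVP gave them, the barrier in electronic energy above the minimum at the reactant end of the path in the gas phase is 49.4 kcal/mol at B3LYP-D3(BJ)/def2-SVP, 50.1 kcal/mol at M06-2X/def2-TZVP and 48.4 kcal/mol at ωB97M-V/def2-TZVP.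

Where does the product lie relative to the reactant? At the geometries' own level the calculation finds a reaction energy in electronic energy between the minima at the two ends of the path at B3LYP-D3(BJ)/def2-SVP in the gas phase that comes to 10.5 kcal/mol. The first single-point level yields a reaction energy in electronic energy between the minima at the two ends of the path at M06-2X/def2-TZVP//B3LYP-D3(BJ)/def2-SVP in the gas phase that comes to 9.1 kcal/mol. The remaining level has a reaction energy in electronic energy between the minima at the two ends of the path at ωB97M-V/def2-TZVP//B3LYP-D3(BJ)/def2-SVP in the gas phase that comes to 10.7 kcal/mol.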